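How high is the barrier when this ylide meets this alkyne, and how close did a blind forecast come?

Begin with what the forecaster could see: the two structures, the bonds that change, the level and the medium. What it could not see was any number of the calculation. Let us stand where it stood and look at the step as drawn: `C/[N+:6]([CH2-:7])=[CH:1]\C.C[C:9]#[C:2]c1ncco1>>C[N:6]1[CH2:7][C:2](c2ncco2)=[C:9](C)[C@H:1]1C`. As drawn, from left to right, this step is a 1,3-dipolar cycloaddition of an azomethine ylide to an alkyne. Partner A is `[CH2-:7]/[N+:6](C)=[CH:1]/C`, which bears C1, N6 and C7, and partner B is `C[C:9]#[C:2]c1ncco1`, which bears C2 and C9.

Read the drawing slowly. N6 carries a methyl group and sits between C1 and C7. C1 bears a methyl group, and C7 is a bare methylene end. On the other partner, C9 bears a methyl group and C2 bears the oxazole ring, with the triple bond between them. Two bonds form, C1-C9 and C7-C2, the C1-N6 double bond becomes single, and the product is a five-membered ring made of N6, C7, C2, C9 and C1, with a double bond between C2 and C9.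

What would somebody make of that with no computer at hand? The forecaster judged the ylide to be a very reactive dipole. It reasoned that the alkyne was only weakly activated and that the methyl groups on C1 and C9 would press on each other as the ring closed. The reactive dipole should make for a low barrier, and the other two points should add to it.

The forecaster expected the two new contacts to differ at the transition state. It reasoned that C7 would carry the larger share of the negative charge and, probably mistakenly, that C2 would be the more electrophilic end of the triple bond, a role that the oxazole ring should give to the far carbon, C9. On that premise, the pairing of C7 with C2 should give the shorter contact. The forecaster thought that C1-C9 would stay the longer one because of the two methyl groups. The forecaster concluded that a low barrier and a strongly exothermic ring closure would put the transition state early.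

Now we can let the calculation speak. Unless something else is named, barriers are counted from the complex of the two partners and given in electronic energy, in the gas phase, at ωB97M-V/def2-TZVP//B3LYP-D3(BJ)/def2-SVP. Along the path it finds that the path has a single stage, and the saddle point has a single imaginary frequency of 194i cm-1.

How high does that saddle point stand? Keeping the structures of the saddle point and of the minima on both sides as B3LYP-D3(BJ)/def2-SVP gave them, the barrier in electronic energy above the complex of the two partners in the gas phase is 2.6 kcal/mol at B3LYP-D3(BJ)/def2-SVP, 2.4 kcal/mol at B3LYP/6-31G(d), 2.7 kcal/mol at B3LYP-D3(BJ)/def2-TZVP, 3.2 kcal/mol at M06-2X/6-311+G(d,p) and 3.2 kcal/mol at ωB97M-V/def2-TZVP. The blind forecast of 11.0 kcal/mol for the barrier in electronic energy above the complex of the two partners at ωB97M-V/def2-TZVP//B3LYP-D3(BJ)/def2-SVP in the gas phase lies 7.8 kcal/mol over the calculated value. For the step as a whole, the calculation arrives at a -85.0 kcal/mol reaction energy at ωB97M-V/def2-TZVP//B3LYP-D3(BJ)/def2-SVP in the gas phase, in electronic energy, between the minima at the two ends of the path.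

Now look at the two contacts one at a time, starting with the pair of carbons that each carry a methyl group. The optimised structure has C1-C9 measuring 2.48 Å at the transition state. The forecast of 2.45 Å for C1-C9 is 0.03 Å shorter than the calculated value and counts as a hit. Then take the methylene end and the carbon that bears the oxazole ring. There the saddle point shows C7-C2 measuring 2.63 Å. The forecast of 2.25 Å for C7-C2 is 0.38 Å shorter than the calculated value. Set side by side, C7-C2 at the transition state, 2.63 Å, is longer than C1-C9, 2.48 Å. The forecast that C1-C9 would be the longer contact does not hold. For scale, the two new bonds reach C1-C9 measuring 1.53 Å at the product end of the path and C7-C2 measuring 1.52 Å. The motion across the saddle point divides as well: C1-C9 makes up 63% of the stretching of the two forming bonds in the imaginary mode, and C7-C2 makes up 37% of the stretching of the two forming bonds in the imaginary mode.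

What remains is how far the whole change has come, and that needs a word on terms. By bond order is meant the Wiberg bond order in the IAO basis, by charge the IAO charge, at B3LYP-D3(BJ)/def2-SVP. The two new bonds stand at C1-C9 with a bond order of 0.20 at the transition state and C7-C2 with a bond order of 0.14. Within the partners, the saddle point has C1-N6 with a bond order of 1.32, C7-N6 with a bond order of 1.37 and C9-C2 with a bond order of 2.52. Between the partners there is a flow of charge: partner A has given up 0.20 e of charge at the transition state, and partner B has taken up 0.20 e of charge at the transition state. C1-C9 stands at 18% of its change in bond order at the transition state, and C7-C2 stands at 12% of its change in bond order. The two forming bonds have made 15% of their change in bond order on average. That brings us to the look of the whole structure: the blind forecast that the transition state would be early holds: this is an early transition state.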